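A: We begin at the reactant end of the path, where every bond stands as drawn: `CC(C)(C)[C:6](=[O:9])[N-:2][N+:4]#[C:1]c1ccc(C#N)cc1>>CC(C)(C)[c:6]1[o:9][c:1](-c2ccc(C#N)cc2)[n:4][n:2]1`.
B: Read the left side for me, atom by atom.
A: A tert-butyl group stands on C6, and C6 carries O9 as a carbonyl oxygen. C6 is also bonded to N2, which bears the formal negative charge. N2 is bonded to N4, which bears the formal positive charge, and N4 is triply bonded to C1. C1 carries a benzene ring with a cyano group para to it.
B: And the right side?
A: The chain O9, C6, N2, N4, C1 has become a ring. The drawn product holds a five-membered ring with one oxygen and two nitrogens in it, and the tert-butyl group and the cyanophenyl ring stay on their carbons.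
B: Which bonds change as drawn?
A: C1-O9 forms, and it is the one new bond. C6-O9 drops to a single bond, C1-N4 drops from a triple to a double bond, and N2-C6 gains double-bond character.
B: What do we call the step?
A: The step drawn here, read from left to right, is a ring closure of an N-acyl nitrile imine to a 1,3,4-oxadiazole.
B: Then let us walk the path. On what terms do we count?
A: Energies are given in electronic energy at B3LYP-D3(BJ)/def2-SVP in the gas phase and a barrier is counted from the minimum at the reactant end of the path, unless something else is named. Also, the charges are IAO charges and the bond orders are of Wiberg's kind, in the IAO basis.
B: Take C1 and O9, the atoms of the new bond. Where do they stand on the way up?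
A: Looking at these two atoms, once 25% of the stretch of the path in which the bonds change lies behind, the electronic energy at B3LYP-D3(BJ)/def2-SVP in the gas phase has come to 6.1 kcal/mol above the minimum at the reactant end of the path; C1-O9 measures 2.35 Å (bond order 0.19).
B: Where does the transition state lie?
A: The transition state lies at 29% of the stretch of the path in which the bonds change.
B: How high does it stand over the reactant end?
A: The calculation finds a barrier of 6.1 kcal/mol above the minimum at the reactant end of the path, in electronic energy at B3LYP-D3(BJ)/def2-SVP in the gas phase. Beside that stands a barrier of 4.6 kcal/mol above the minimum at the reactant end of the path, in electronic energy at ωB97M-V/def2-TZVP//B3LYP-D3(BJ)/def2-SVP in the gas phase.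
B: How far has the bond between C1 and O9 changed at that transition state?
A: At the transition state the forming bond stands at 16% of its change in bond order; under 40% counts as early and over 60% as late, so it is early; the per cent of the stretch measures something else, the place on the way.
B: At which point of the stretch is C1-O9 half changed, then?
A: C1-O9 is half changed at 63% of the stretch of the path in which the bonds change.
B: And what do C1 and O9 show at the close of that stretch?
A: Turning back to these atoms, once 99% of the stretch of the path in which the bonds change lies behind, the electronic energy at B3LYP-D3(BJ)/def2-SVP in the gas phase has come to 21.6 kcal/mol below the minimum at the reactant end of the path; C1-O9 measures 1.44 Å (bond order 1.01). The path goes on beyond the point at 99% of that stretch: the energy there is still 11.9 kcal/mol above the minimum at the product end of the path. The step has a reaction energy that comes to -33.5 kcal/mol between the minima at the two ends of the path, in electronic energy at B3LYP-D3(BJ)/def2-SVP in the gas phase. With the geometries unchanged, a better level, ωB97M-V/def2-TZVP, gives this step a reaction energy of -43.8 kcal/mol.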